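Read off the drawing, `[CH:5]#[N+:2][NH-:1].CC[C:6]#[C:7]C(=O)OC>>CC[c:6]1[cH:5][n:2][nH:1][c:7]1C(=O)OC` puts one hydrogen on each end atom of one molecule, and an ethyl group and a methyl ester group on the two alkyne carbons of the other.

As drawn, from left to right, this step is a 1,3-dipolar cycloaddition of a nitrile imine to an alkyne.

What is the nitrile imine as drawn? In `[CH:5]#[N+:2][NH-:1]` a chain of three heavy atoms runs C5, N2, N1. C5 bears one hydrogen and is triple-bonded to N2. N2 carries the formal positive charge and bears no hydrogen. N1 is single-bonded to N2, carries the formal negative charge and bears one hydrogen. The molecule has no other substituent.

What is the alkyne as drawn? In `CC[C:6]#[C:7]C(=O)OC` a triple bond joins C6 and C7. C6 bears the ethyl group. C7 bears the methyl ester group, attached through its carbonyl carbon. Each of these two carbons has one substituent.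

Which atoms meet which? Two bonds form. C5-C6 is one of them, between the carbon with the hydrogen and the carbon with the ethyl group. N1-C7 is the other, between the nitrogen with the hydrogen and the carbon with the ester group.

What becomes of the triple bonds and the formal charges? C5-N2 and C6-C7, both triple as drawn on the left, are ring bonds as drawn on the right. The formal charges on N2 and N1 are absent from the drawn product.

What is new in `CC[c:6]1[cH:5][n:2][nH:1][c:7]1C(=O)OC`? The two new bonds close a ring through C5, N2, N1, C7 and C6. On that ring C6 bears the ethyl group, C7 bears the methyl ester group, and C5 and N1 each keep their one hydrogen.

Both barriers count from the separated molecules, at B3LYP-D3(BJ)/def2-SVP in the gas phase, with geometries and harmonic frequencies of that level; in this class two molecules meet at the saddle point. Vibrations keep half a quantum each even at absolute zero: the zero-point energy; its change on the way to the saddle point goes into the barrier. This reaction's barrier: 4.0 kcal/mol in electronic energy, 5.1 kcal/mol with zero-point energy; the correction is +1.1 kcal/mol. 108 reactions of the class are counted: their median correction is +0.8 kcal/mol, and four of five run from +0.5 kcal/mol to +1.1 kcal/mol. For a further reaction of the class: its electronic barrier plus 0.8 kcal/mol, margin 0.3 kcal/mol: enough in at least four of five counted reactions. This reaction's own sum, 4.8 kcal/mol, misses the computed 5.1 kcal/mol by 0.3 kcal/mol: inside the margin.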